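What could be seen before any calculation, and what stayed hidden? The forecaster had the drawn structures, the list of bonds that change, and the method; it had no length, no energy and no bond order. The reactant is `C[CH2:3][C:1](=O)[CH:6](O)[OH:2]`, and the products are `O=[C:1]=[CH:6]O` and `C[CH2:3][OH:2]`. Read off the drawing, the ethyl group hangs on the carbonyl carbon C1 through C3, and C1 is bonded to C6, which carries two hydroxyl groups, one of them O2. In the products C3 is bonded to O2. So C3-O2 forms, C3-C1 breaks and C6-O2 breaks, and the four reacting atoms close a ring of four.

What did the forecaster make of that? The forecaster reasoned that an alkyl carbon handed over inside a four-membered ring would have to bind to two centres at once in a badly bent arrangement. It thought, mistakenly, that no lone pair or pi system would stand ready to assist the shift: O2, which receives the ethyl group, has lone pairs, and C1 carries the carbonyl pi bond. The forecaster judged that the products would offer no help, since one fragment was pictured as a cumulated double-bond system and the other as a plain alcohol. The forecaster concluded that the barrier should be very high for a thermal step. On the lengths, the forecaster argued that C3-C1 should be substantially stretched, because the ethyl group would have to reach O2. It reasoned that C6-O2 would be stretched somewhat less, because its cleavage was thought to be compensated at C6. The forecaster assumed that all three bond changes would stand near the middle, and it thought the transition state would therefore be central.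

What has to be known first is the geometry of the saddle point. The calculation gives 2.12 Å for C3-O2 and 2.31 Å for C3-C1 and 2.01 Å for C6-O2 at the transition state. A length alone says nothing of how much bond is left, and a measure has to be named: the charges are IAO charges and the bond orders are of Wiberg's kind, in the IAO basis, at B3LYP-D3(BJ)/def2-SVP on the data set's geometries. In that measure the calculation gives a C3-O2 bond order of 0.41 at the transition state, a C3-C1 bond order of 0.32 and a C6-O2 bond order of 0.38. The fourth side of the ring is C6-C1, for which the calculation finds a C6-C1 bond order of 1.32. How far has each bond come? On the forming bond: C3-O2 stands at 42% of its change in bond order. On the two breaking bonds: C3-C1 stands at 67% of its change in bond order, and C6-O2 stands at 61% of its change in bond order. On the three as a group: on average the three forming and breaking bonds stand at 57% of their change in bond order. Where does the charge sit in the ring? The calculation puts O2 with a charge of -0.69 e and C1 with a charge of 0.31 e.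

Now the energies, and with them the question of what kind they are: unless something else is named, an energy here is an electronic energy at B3LYP-D3/TZVP in the gas phase, and a barrier is counted from the reactant as the data set optimised it on its own. The energies are the RGD1 data set's own, at B3LYP-D3/TZVP; the set assigned the saddle point to this reaction with a trained classifier and reports no path followed from it at a DFT level; bond orders and charges are ours, at B3LYP-D3(BJ)/def2-SVP on the data set's geometries. How high is the saddle point? The calculation gives a 126.6 kcal/mol barrier in electronic energy at B3LYP-D3/TZVP in the gas phase (above the reactant as the data set optimised it on its own). Where do the two products stand? The calculation gives a reaction energy in electronic energy at B3LYP-D3/TZVP in the gas phase (between the molecules of the two sides, each as the data set optimised it on its own) that comes to 47.8 kcal/mol. For the way back the calculation gives a 78.7 kcal/mol reverse barrier in electronic energy at B3LYP-D3/TZVP in the gas phase (above the separate products, each as the data set optimised it on its own).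

That leaves the items one by one. On the carbon-carbon distance: the blind forecast of 2.20 Å for C3-C1 at the transition state is 0.11 Å shorter than the calculated value and counts as a hit. On the carbon-oxygen distance: the forecast of 2.05 Å for C6-O2 is 0.04 Å longer than the calculated value and counts as a hit. On the position of the saddle point: the blind forecast that the transition state would be central holds: the transition state is central. On the height: the blind forecast of 68.0 kcal/mol for the barrier in electronic energy at B3LYP-D3/TZVP in the gas phase (above the reactant as the data set optimised it on its own) lies 58.6 kcal/mol under the calculated value.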